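In `COC(=O)[C:6](/[CH:9]=[N:2]/CC(C)C)=[N+:3]=[N-:5]` the carbon C6 bears the methyl ester group and the diazo unit, in which N3 carries the formal positive charge and the terminal N5 the formal negative charge. The neighbouring carbon C9 bears one hydrogen and is doubly bonded to N2, and N2 bears the isobutyl group. The product as drawn is `COC(=O)[c:6]1[cH:9][n:2](CC(C)C)[n:5][n:3]1`. As drawn, from left to right, this step is a ring closure of an alpha-diazoimine to a 1,2,3-triazole. The reacting ends are N2 and N5, two nitrogens linked in the open chain through C9, C6 and N3. One bond forms, N2-N5, and it closes a five-membered ring of C6, C9, N2, N5 and N3. In the ring written with localised bonds, C9-C6 rises to a double bond, and N2-C9 and C6-N3 each drop to a single bond. N2 is now bonded to three atoms, namely C9, N5 and the isobutyl carbon, and the product carries no formal charge. On geometries from B3LYP-D3(BJ)/def2-SVP throughout: electronic energies in the gas phase, with barriers from the reactant at its lowest located minimum. 7.7 kcal/mol at B3LYP/def2-SVP, 7.0 kcal/mol at B3LYP-D3(BJ)/def2-SVP: this step's barrier moves by -0.7 kcal/mol between the two. Of its class 80 steps are computed alike: for them that move has a median of -0.6 kcal/mol, and eight of ten lie between -1.1 kcal/mol and +0.1 kcal/mol: this step lies inside that span. The class's median move, -0.6 kcal/mol, is smaller than the allowance, so it is the allowance that counts; for a next step computed alike expect the barrier at B3LYP-D3(BJ)/def2-SVP within 0.7 kcal/mol of its barrier at B3LYP/def2-SVP plus the class's median: the sum lay that near in eight of ten or more of the steps counted. This step's own barriers, 7.7 kcal/mol at B3LYP/def2-SVP and 7.0 kcal/mol at B3LYP-D3(BJ)/def2-SVP, differ by 0.7 kcal/mol; once the median is added the distance is 0.1 kcal/mol (the sum: 7.1 kcal/mol): within the allowance. The 80 steps counted include this step.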